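Start with what the forecaster could see, and what was hidden. It had the drawn structures, the list of bonds that change, and the method to be used. It had no energy, no length and no charge from the calculation. You are in the same position for the next few minutes, so look at the molecule with me.

The reactant is `C[C:9]1(N)[CH2:7][C:2](O)(O)[CH2:8]1`, a four-membered carbon ring. C2 carries two hydroxyl groups. C9, across the ring, carries a methyl group and an amino group. Between them sit two methylene carbons, C7 and C8. What has to happen? C2-C8 breaks, and C9-C7 breaks. C2-C7 rises to a double bond, and C9-C8 rises to a double bond. The ring falls apart into two alkenes, `C=C(O)O` and `C=C(C)N`.

Now the reasoning from the structures alone. The forecaster reasoned that the hydroxyl groups on C2 could support positive charge there by lone-pair donation. It reasoned that the amino group on C9 would do the same job still better. The methylene carbons C7 and C8 were expected to take up the complementary character. From this push and pull across the ring, the forecaster pictured an uneven saddle point, with one breaking bond expected to be close to gone and the other only partly stretched. Which bond would get the greater stretch? The forecaster assigned it to C2-C8, and it thought that amino donation into C9 would let C9-C7 come along with the smaller stretch. Since both bonds would be elongated and double-bond character should already have developed, the forecaster judged that the saddle point would lie late. On the barrier, the forecaster argued that two carbon-carbon bonds would break with only partial repayment from the new pi bonds. It thought that charge separation with nothing around to solvate it would add to the cost. It also expected the opening of the small ring and the donor groups to bring the value under that of an unsubstituted ring.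

Turn to the geometry. Where do the two bonds begin? The optimised reactant has C2-C8 at 1.55 Å at the reactant end of the path and C9-C7 at 1.57 Å. At the saddle point the reacting atoms form a ring of four atoms, and there you find C2-C8 at 2.11 Å at the transition state. For this distance, the forecast of 2.60 Å for C2-C8 is 0.49 Å longer than the calculated value. Across the ring the calculation gives C9-C7 at 2.21 Å. The forecast of 2.15 Å for C9-C7 is 0.06 Å shorter than the calculated value and counts as a hit. The guess that C2-C8 would get the greater stretch does not hold: C9-C7 is stretched slightly more, and the saddle point is more even than forecast.

How far has the bonding itself changed at that point? A word on terms before you read on: by bond order is meant the Wiberg bond order in the IAO basis, by charge the IAO charge. In the saddle-point structure, C2-C8 has made 62% of its change in bond order at the transition state, and C9-C7 has made 66% of its change in bond order. The two bonds that stay show a bond order of 1.19 for C2-C7 and a bond order of 1.10 for C9-C8. As for the place of the saddle point along the path, the blind forecast that the transition state would be late holds: the saddle point is late.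

That leaves the energy. Take down the convention once: energies are given in electronic energy at B3LYP-D3(BJ)/def2-SVP in the gas phase, unless something else is named, and a barrier is counted from the minimum at the reactant end of the path. How high is the climb out of the ring? The computed path has a barrier in electronic energy above the minimum at the reactant end of the path at B3LYP-D3(BJ)/def2-SVP in the gas phase that comes to 65.8 kcal/mol. Set against that number, the blind forecast of 45.0 kcal/mol for the barrier in electronic energy above the minimum at the reactant end of the path at B3LYP-D3(BJ)/def2-SVP in the gas phase lies 20.8 kcal/mol under the calculated value. On the same geometries the more reliable ωB97M-V/def2-TZVP gives this step a barrier of 73.6 kcal/mol.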